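`CC(=O)/[CH:8]=[CH:6]/[CH:2]=[CH2:3].C=C[CH:4]=[O:7]`

Look at the ring of six atoms in which everything happens: C3, C2, C6 and C8 from one molecule, C4 and O7 from the other. The four-carbon unit belongs to `CC(=O)/[CH:8]=[CH:6]/[CH:2]=[CH2:3]`, where C8 carries the acetyl group and C3 is the free methylene end. The two-atom unit is the carbonyl group of `C=C[CH:4]=[O:7]`, whose vinyl group stays a spectator on C4. The product is `C=C[C@H:4]1[CH2:3][CH:2]=[CH:6][C@@H:8](C(C)=O)[O:7]1`, a six-membered ring with one oxygen in it.

What has to happen to the bonds? C3-C4 forms and C8-O7 forms, so two new bonds close the ring. C3-C2 drops to a single bond, C6-C8 drops to a single bond, and C2-C6 between them rises to a double bond. C4-O7 drops to a single bond as well. The saddle point found for this step is the endo one, with the four-carbon unit s-cis.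

Now you want to ask: how high is the barrier? Stop there for a moment. How high by which measure, and counted from where? A barrier is a number only once its conventions are fixed, and here the level is ωB97M-V/def2-TZVP//B3LYP-D3(BJ)/def2-SVP in the gas phase and the energies are given in electronic energy, unless something else is named; a barrier is counted from the separated molecules. With that said, the saddle point stands at a barrier of 27.7 kcal/mol in electronic energy above the separated molecules at ωB97M-V/def2-TZVP//B3LYP-D3(BJ)/def2-SVP in the gas phase.

What do you get if you keep the same geometries and change only the level? Side by side, the barrier in electronic energy above the separated molecules in the gas phase, always with the saddle point and the minima on both sides as optimised at B3LYP-D3(BJ)/def2-SVP, comes to 23.1 kcal/mol at B3LYP-D3(BJ)/def2-SVP, 23.1 kcal/mol at B3LYP-D3(BJ)/6-31G(d), 27.7 kcal/mol at M06-2X/def2-TZVP, 29.6 kcal/mol at ωB97X-D/def2-TZVP and 27.7 kcal/mol at ωB97M-V/def2-TZVP. You can also read each one as a shift against the level of the geometry itself. For the other small basis, in electronic energy in the gas phase, the change from B3LYP-D3(BJ)/def2-SVP to B3LYP-D3(BJ)/6-31G(d)//B3LYP-D3(BJ)/def2-SVP moves the barrier, counted from the separated molecules, by 0.0 kcal/mol, which counts as about the same. Next, in electronic energy in the gas phase, the change from B3LYP-D3(BJ)/def2-SVP to M06-2X/def2-TZVP//B3LYP-D3(BJ)/def2-SVP raises the barrier, counted from the separated molecules, by 4.5 kcal/mol. And then, in electronic energy in the gas phase, the change from B3LYP-D3(BJ)/def2-SVP to ωB97X-D/def2-TZVP//B3LYP-D3(BJ)/def2-SVP raises the barrier, counted from the separated molecules, by 6.5 kcal/mol.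

What does a surrounding medium do to the same saddle point? Take toluene to begin with: going from the gas phase to a conductor-like polarizable continuum model of toluene at B3LYP-D3(BJ)/def2-SVP, in electronic energy, raises the barrier, counted from the separated molecules, by 1.5 kcal/mol. With the second model of that solvent, going from the gas phase to the SMD (solvation model based on density) continuum model of toluene at B3LYP-D3(BJ)/def2-SVP, in electronic energy, raises the barrier, counted from the separated molecules, by 1.4 kcal/mol. Now acetonitrile: going from the gas phase to a conductor-like polarizable continuum model of acetonitrile at B3LYP-D3(BJ)/def2-SVP, in electronic energy, raises the barrier, counted from the separated molecules, by 2.7 kcal/mol. Finally, going from the gas phase to the SMD (solvation model based on density) continuum model of acetonitrile at B3LYP-D3(BJ)/def2-SVP, in electronic energy, raises the barrier, counted from the separated molecules, by 1.9 kcal/mol.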